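Let us start with what is drawn in `C/[CH:6]=[CH:7]/[CH2:1][O:2]/[CH:4]=[CH:5]/CO`. C1 is a methylene bonded to the ether oxygen O2. C6 carries a methyl group and C5 carries a hydroxymethyl group. O2 sits between C1 and the vinyl carbon C4. In the product `C[C@@H:6]([CH:7]=[CH2:1])[C@H:5](CO)[CH:4]=[O:2]`, C5-C6 forms and O2-C1 breaks. C4-O2 rises to a double bond and C1-C7 rises to a double bond. C5-C4 drops to a single bond, and C7-C6 drops to a single bond. The six reacting atoms make a ring at the transition state, and its shape is a boat.

What would we say with no computer at hand? The forecaster reasoned that trading a carbon-oxygen single bond and a carbon-carbon double bond for a carbonyl and a carbon-carbon single bond should release energy. It thought that joining two substituted carbons would take a little of that release away. For the barrier, the forecaster reasoned from a plain allyl vinyl ether in its easier shape. It expected the boat to cost extra, and it expected the two substituents at the joining carbons to add to the cost.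

Now we need a convention: energies are given in electronic energy at ωB97M-V/def2-TZVP//B3LYP-D3(BJ)/def2-SVP in the gas phase, unless something else is named, and a barrier is counted from the reactant at its lowest located minimum. For the climb to the saddle point the calculation finds a 38.8 kcal/mol barrier in electronic energy above the reactant at its lowest located minimum at ωB97M-V/def2-TZVP//B3LYP-D3(BJ)/def2-SVP in the gas phase. The blind forecast of 32.0 kcal/mol for the barrier in electronic energy above the reactant at its lowest located minimum at ωB97M-V/def2-TZVP//B3LYP-D3(BJ)/def2-SVP in the gas phase came out 6.8 kcal/mol too low. On the energy between the two sides, the blind forecast of -17.0 kcal/mol for the reaction energy in electronic energy between the separate, relaxed molecules of the two sides at ωB97M-V/def2-TZVP//B3LYP-D3(BJ)/def2-SVP in the gas phase came out 0.5 kcal/mol too low, which counts as a hit.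

That same saddle point can be quoted in other kinds of energy. With vibrations included, going from electronic energy to electronic energy with zero-point energy at B3LYP-D3(BJ)/def2-SVP in the gas phase lowers the barrier, counted from the reactant at its lowest located minimum, by 1.9 kcal/mol. One step on, going from electronic energy to enthalpy at B3LYP-D3(BJ)/def2-SVP in the gas phase lowers the barrier, counted from the reactant at its lowest located minimum, by 2.2 kcal/mol. With the harmonic entropy, going from electronic energy to free energy (harmonic, 1 atm) at B3LYP-D3(BJ)/def2-SVP in the gas phase moves the barrier, counted from the reactant at its lowest located minimum, by 0.7 kcal/mol, which counts as about the same. The treatment after Grimme lets each vibration's entropy lie between that of a harmonic oscillator and that of a free rotor, closer to the rotor the softer the vibration, while zero-point energy and enthalpy stay harmonic. Treated that way, we get a 37.6 kcal/mol barrier in free energy (low modes after Grimme, 1 atm) above the reactant at its lowest located minimum at ωB97M-V/def2-TZVP//B3LYP-D3(BJ)/def2-SVP in the gas phase.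

The starting point of the count is our remaining choice. From the other starting point the computed path has a 36.9 kcal/mol barrier in electronic energy above the minimum at the reactant end of the path at ωB97M-V/def2-TZVP//B3LYP-D3(BJ)/def2-SVP in the gas phase.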